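The bonds to be made and broken can be named by the atom labels of the step as drawn: `Cl[C:6]([CH:8]=[CH2:4])=[CH2:9].c1ccc([C:5](c2ccccc2)=[S:7])cc1>>Cl[C:6]1=[CH:8][CH2:4][C:5](c2ccccc2)(c2ccccc2)[S:7][CH2:9]1`. The step drawn here, read from left to right, is a hetero-Diels-Alder reaction of a diene with a thiocarbonyl compound.

C4-C5 and C9-S7 are the two bonds to make. No pair of bonded atoms comes fully apart; what has to go is one of the two bonds in each of three double bonds. The left side holds two molecules. One is the diene `[CH2:4]=[CH:8][C:6](=[CH2:9])Cl`, chloroprene, an open chain of four carbons in the order C4, C8, C6, C9, with double bonds at C4-C8 and C6-C9 and a single bond at C8-C6. C4 and C9 are its two methylene ends, each carrying two hydrogens. The chlorine stands on C6, which is bonded to C9, and C8, bonded to C4, carries one hydrogen. The other molecule is `[S:7]=[C:5](c1ccccc1)c1ccccc1`, thiobenzophenone, with a double bond between carbon C5 and sulfur S7 and two phenyl rings on C5. The right side holds one molecule, `Cl[C:6]1=[CH:8][CH2:4][C:5](c2ccccc2)(c2ccccc2)[S:7][CH2:9]1`. C4-C5 forms between a methylene end of the diene and the phenyl-bearing carbon. C9-S7 forms between the other methylene end and the sulfur. C4-C8 drops to a single bond, and C6-C9 drops to a single bond. C5-S7 drops to a single bond. C8-C6 rises to a double bond, the one double bond of the new six-membered ring, which contains one sulfur and five carbons.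

Throughout this class two molecules become one; the two reaction energies told here are taken between the separate, relaxed molecules of the two sides, as the product side's energy less the reactant side's; the geometries, the harmonic frequencies and the energies all come from one level, B3LYP-D3(BJ)/def2-SVP in the gas phase; 298.15 K, every species an ideal gas at 1 atm; the entropy term means minus the temperature times the entropy of the product side less that of the reactant side, so lost entropy shows as a plus. For this step the calculation gives a reaction energy of -32.7 kcal/mol in electronic energy and of -15.3 kcal/mol in free energy: its correction is +17.4 kcal/mol. By itself the entropy term is +14.5 kcal/mol: of two molecules' translation and rotation only one molecule's is left in the product; the rest of the correction, +2.9 kcal/mol, is zero-point energy and thermal enthalpy. Whatever the class, over 30,148 computed steps in which two molecules become one, the largest with 28 non-hydrogen atoms, the corrections have +18.1 kcal/mol as their median, and four in five of them lie from +16.0 kcal/mol to +19.8 kcal/mol; where no class is known, the rule by the count of molecules serves: add 18.1 kcal/mol to the electronic reaction energy and keep a margin of 2.1 kcal/mol. That margin comes from the classes counted, most of them cycloadditions, and does not hold for every class: many steps that join two molecules add only about 15 kcal/mol. Counting this class alone, 160 steps give a median correction of +17.9 kcal/mol, four in five between +16.9 kcal/mol and +18.9 kcal/mol; this step lies inside that range. On a further step of the class the estimate of the reaction energy in free energy is its electronic reaction energy plus 17.9 kcal/mol, with a margin of 1.0 kcal/mol (how far that range reaches from its median: at least four in five of the counted steps stay within that margin); it is the correction's spread that the margin measures: how accurate the reaction energy is at this level is another matter. Worked on this step, the rule by the count of molecules gives -14.6 kcal/mol; the calculation has -15.3 kcal/mol; the two lie 0.7 kcal/mol apart, inside the count's margin of 2.1 kcal/mol. The class's rule on this step: -32.7 kcal/mol plus 17.9 kcal/mol gives -14.8 kcal/mol, which lies 0.5 kcal/mol from the computed -15.3 kcal/mol, inside the class's margin of 1.0 kcal/mol; on this step the class's rule is the closer of the two.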